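Let us start with what stands on the board. We take the methoxycarbonyl member: `COC(=O)[C:7]1=[CH:4][CH:2]=[CH:3]C1.c1coc(C[CH:8]=[O:9])n1>>COC(=O)[C@@:7]12C[C@@H:3]([CH:2]=[CH:4]1)[C@@H:8](Cc1ncco1)[O:9]2`. In the chloro member the diene is `Cl[C:7]1=[CH:4][CH:2]=[CH:3]C1`, and the aldehyde stays `[O:9]=[CH:8]Cc1ncco1`. Two bonds form, C3-C8 and C7-O9. C2-C4 rises to a double bond, while C3-C2, C4-C7 and C8-O9 each drop to a single bond. The one change between the members sits on C7: a methoxycarbonyl group in one, a chlorine in the other. C7 is itself a reacting atom, the one that takes up O9.

The forecaster reasoned that C7 would carry positive character at the transition state. It thought the lone pairs of chlorine would cushion that charge. The ester group was expected to drain the diene and to destabilise positive character at C7. The forecaster concluded that the chloro member would have the lower barrier, and it guessed a definite size for the gap.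

Unless the sentence names something else, read every energy as electronic energy at ωB97M-V/def2-TZVP on geometries from B3LYP-D3(BJ)/def2-SVP in the gas phase and every barrier as measured from the separated molecules. The blind forecast that the chloro member would have the lower barrier holds: the barrier in electronic energy above the separated molecules at ωB97M-V/def2-TZVP//B3LYP-D3(BJ)/def2-SVP in the gas phase for the chloro member, 16.2 kcal/mol, is lower than that for the methoxycarbonyl member, 20.6 kcal/mol. On the size of the gap, the blind forecast of 2.5 kcal/mol for the gap by which the chloro member would lie below the other, both barriers taken in electronic energy above the separated molecules at ωB97M-V/def2-TZVP//B3LYP-D3(BJ)/def2-SVP in the gas phase, came out 1.9 kcal/mol too small, which counts as a hit. With chlorine in place of the methoxycarbonyl group on C7, the barrier in electronic energy above the separated molecules at ωB97M-V/def2-TZVP//B3LYP-D3(BJ)/def2-SVP in the gas phase of the chloro member lies 4.4 kcal/mol below that of the methoxycarbonyl member.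

What do the two saddle points look like? The reacting atoms form a ring of six atoms there. For the bonds and atoms, the bond orders are of Wiberg's kind, in the IAO basis and the charges are IAO charges, at B3LYP-D3(BJ)/def2-SVP. We begin at the changed atom, with C7-O9, and then go to C3-C8. The optimised structures have 1.87 Å for C3-C8 and 2.12 Å for C7-O9 at the transition state of the methoxycarbonyl member, against 1.91 Å for C3-C8 and 2.14 Å for C7-O9 at the transition state of the chloro member. The two members are about the same in the C7-O9 distance, the charge on C3, the charge on C7, the charge on C8 and the charge on O9, all at the transition state. Then the other forming bond: C3-C8 at the transition state of the methoxycarbonyl member, 1.87 Å, is shorter than that bond at the transition state of the chloro member, 1.91 Å.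

Within each member we weigh the two forming bonds against each other. At the transition state of the methoxycarbonyl member, C7-O9 is less advanced than C3-C8, and at the transition state of the chloro member, C7-O9 is less advanced than C3-C8. As for where each saddle point sits on the path, the transition state is central in both members.

Where does the step end? The reaction energy in electronic energy between the separate, relaxed molecules of the two sides at ωB97M-V/def2-TZVP//B3LYP-D3(BJ)/def2-SVP in the gas phase for the methoxycarbonyl member, -9.7 kcal/mol, is higher than that for the chloro member, -15.7 kcal/mol. To finish, we write a second pair of barriers on the board, where the barrier in electronic energy above the separated molecules at B3LYP-D3(BJ)/def2-SVP in the gas phase for the chloro member, 12.5 kcal/mol, is lower than that for the methoxycarbonyl member, 16.7 kcal/mol.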